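`C[Si](C)(C)[CH:1]=[N+:4]=[N-:2].C/[CH:3]=[CH:7]\C=O`

Five atoms, C1, N4, N2, C3 and C7, make up the ring in which the bonds change, and the drawing places them: `C[Si](C)(C)[CH:1]=[N+:4]=[N-:2].C/[CH:3]=[CH:7]\C=O>>C[Si](C)(C)[C@@H:1]1[N:4]=[N:2][C@H:3](C)[C@@H:7]1C=O`. As drawn, from left to right, this step is a 1,3-dipolar cycloaddition of a diazo compound to an alkene.

Trust the drawing only for what it shows. C1 carries the trimethylsilyl group and one hydrogen, N4 bears the formal plus charge and N2 the formal minus charge. On the other molecule, C3 carries the methyl group and C7 the carbonyl group, and all of these groups stay where they are. Two bonds form, C1-C7 and N2-C3. Each end of the three-atom unit finds its new neighbour: C1 takes C7, and N2 takes C3. C1-N4 drops to a single bond, and C7-C3 drops to a single bond. Follow the ring round as drawn on the right: C1 is bonded to N4, N4 to N2, N2 to C3, C3 to C7, and C7 back to C1. N4 and N2 are drawn with a double bond on both sides of the arrow, so the drawing is silent on that bond. The non-reacting carbonyl group has an arrangement of its own: the transition state is s-cis, with the oxygen on the same side of its bond to C7 as the double bond C7-C3.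

The drawing says which atoms end up joined; it gives neither a distance nor an energy. For those, the terms have to be stated. Unless something else is named, barriers are counted from the complex of the two partners and given in electronic energy, in the gas phase, at B3LYP-D3(BJ)/def2-SVP. Bond orders are Wiberg bond orders in the IAO basis and charges are IAO charges.

How far is C1 from C7, and N2 from C3, near the start of the stretch in which the bonds change? At 3% of the stretch of the path in which the bonds change, the electronic energy at B3LYP-D3(BJ)/def2-SVP in the gas phase is 7.0 kcal/mol above the complex of the two partners, with C1-C7 at 2.77 Å (bond order 0.04), N2-C3 at 2.51 Å (0.08).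

Where does the transition state lie? 48% of the stretch of the path in which the bonds change lies before the transition state. And what of the bond changes themselves? Judged by how far the bond changes have come, the transition state is early.

How high does that transition state stand? The calculation gives a barrier that comes to 19.1 kcal/mol above the complex of the two partners, in electronic energy at B3LYP-D3(BJ)/def2-SVP in the gas phase. Beside it stands a barrier that comes to 20.6 kcal/mol above the complex of the two partners, in electronic energy at ωB97M-V/def2-TZVP//B3LYP-D3(BJ)/def2-SVP in the gas phase. The path has a single stage.

And how long are C1-C7 and N2-C3 near the transition state, and what are their bond orders? At 49% of the stretch of the path in which the bonds change, the electronic energy at B3LYP-D3(BJ)/def2-SVP in the gas phase is 19.1 kcal/mol above the complex of the two partners, with C1-C7 at 2.27 Å (bond order 0.36), N2-C3 at 2.00 Å (0.47). The point at 49% of that stretch is not the path's end: its energy stands 34.6 kcal/mol above the minimum at the product end of the path. The step has a -15.5 kcal/mol reaction energy between the minima at the two ends of the path, in electronic energy at B3LYP-D3(BJ)/def2-SVP in the gas phase. With the geometries unchanged, a better level, ωB97M-V/def2-TZVP, gives this step a reaction energy of -23.7 kcal/mol.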